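Let me start with what the forecaster could see. It had the drawn structures, the list of changing bonds, the method and the question. It had none of the computed numbers.

I read the structures myself. The reactant is `C[C:1](C)([CH:6]=O)[C:5](=O)[NH2:2]`. C1 carries two methyl groups, the formyl carbon C6 and the amide carbon C5. N2 sits on C5. The products are `C[C:1](C)=[C:5]=O` and `O=[CH:6][NH2:2]`. So N2-C6 forms. C1-C6 breaks. C5-N2 breaks. C1-C5 rises to a double bond. The reacting atoms N2, C5, C1 and C6 form a ring of four atoms at the transition state.

Now the forecast. The forecaster reasoned that a ring this small would force poor orbital overlap. It expected such a reshuffling of single bonds to be costly. The forecaster thought that the conjugation of the amide would have to be given up as C5-N2 lengthens. It expected the methyl groups to help the developing C1-C5 double bond somewhat. The forecaster judged the nitrogen lone pair a competent nucleophile toward C6, so the barrier was expected to stay short of prohibitive. For the geometry, both breaking bonds should be stretched past their equilibrium lengths without being severed. The forecaster argued that cutting the carbon-carbon bond would be the hardest part, so C1-C6 should be the more elongated of the two. It expected C5-N2 to be kept shorter by leftover conjugation with the carbonyl group. The forecaster pictured all three changes moving evenly, so the transition state should lie near the middle of the path.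

On to the calculation. I take the geometry first. The carbon-carbon bond starts with C1-C6 measuring 1.52 Å at the reactant end of the path. The saddle point shows C1-C6 measuring 2.16 Å at the transition state. On this distance, the forecast of 2.05 Å for C1-C6 was 0.11 Å too short, which counts as a hit.

The amide bond comes next. The optimised reactant has C5-N2 measuring 1.36 Å at the reactant end of the path. At the top I find C5-N2 measuring 1.56 Å at the transition state. The forecast of 1.85 Å for C5-N2 was 0.29 Å too long.

The new bond completes the set. The same structure has N2-C6 measuring 1.62 Å, and the path closes with N2-C6 measuring 1.36 Å at the product end of the path.

What moves at the saddle point? The structure has a single imaginary frequency of 299i cm-1. Within that mode, C1-C6 makes up 52% of the stretching of the three forming and breaking bonds in the imaginary mode, and C5-N2 makes up 9% of the stretching of the three forming and breaking bonds in the imaginary mode.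

How far has each bond come? A convention is needed here: charges are IAO charges and bond orders are Wiberg bond orders in the IAO basis, at B3LYP-D3(BJ)/def2-SVP. For the new bond, N2-C6 stands at 56% of its change in bond order at the transition state. For the carbon-carbon bond, C1-C6 stands at 63% of its change in bond order. For the amide bond, C5-N2 stands at 39% of its change in bond order. So the three changes move less evenly than the forecaster pictured. Side by side, the bond order of C1-C6 at the transition state, 0.37, is smaller than that of C5-N2, 0.77. Over the set, on average the three forming and breaking bonds stand at 53% of their change in bond order at the transition state. As for where the top lies, the blind forecast that the transition state would be central holds: the transition state is central.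

Now the energies. One convention covers them: unless something else is named, an energy here is an electronic energy at ωB97M-V/def2-TZVP on geometries from B3LYP-D3(BJ)/def2-SVP in the gas phase, and a barrier is counted from the minimum at the reactant end of the path. Between its ends the step has a reaction energy in electronic energy between the minima at the two ends of the path at ωB97M-V/def2-TZVP//B3LYP-D3(BJ)/def2-SVP in the gas phase that comes to 24.1 kcal/mol. The climb is what remains. The computed path has a 60.2 kcal/mol barrier in electronic energy above the minimum at the reactant end of the path at ωB97M-V/def2-TZVP//B3LYP-D3(BJ)/def2-SVP in the gas phase. For that height, the blind forecast of 52.0 kcal/mol for the barrier in electronic energy above the minimum at the reactant end of the path at ωB97M-V/def2-TZVP//B3LYP-D3(BJ)/def2-SVP in the gas phase was 8.2 kcal/mol too low.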